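`C[O:1][CH:5](N)[CH:9](C)[NH:8]O`

Which of C5-N8, C9-O1, C5-O1 and C9-N8 have to be made and which broken in `C[O:1][CH:5](N)[CH:9](C)[NH:8]O>>C[O:1][CH:9](C)[CH:5](N)[NH:8]O`, and how far is the barrier of this step corrected? A carbon-nitrogen bond forms, a carbon-oxygen bond forms, a carbon-nitrogen bond breaks and a carbon-oxygen bond breaks: this pattern the step shares with the other members of its class, steps that start from one molecule, all from two public data sets, all recomputed at one level. The class takes in which changing bonds share an atom and leaves out all else in a structure; in size the members go up to 9 non-hydrogen atoms. The reactant is an open chain built on two neighbouring carbons, C5 and C9, joined by a single bond. C5 carries the methoxy oxygen O1, an amino group and one hydrogen. C9 carries a methyl group, one hydrogen and N8, the nitrogen of a hydroxyamino group; N8 itself bears one hydrogen and the hydroxyl oxygen. Between the two structures, C5-N8 forms and C9-O1 forms, while C5-O1 breaks and C9-N8 breaks. The methoxy oxygen and the hydroxyamino nitrogen exchange their carbons within one molecule, and reactant and product are isomers. At the saddle point the reacting atoms O1, C5, N8 and C9 form a ring of four atoms. In the product, C9 bears the methoxy group, and C5 bears the amino and hydroxyamino groups on the one carbon. Measured from the minimum at the reactant end of the path, the two barriers share one level, B3LYP-D3(BJ)/def2-SVP in the gas phase, which also gave geometries and harmonic frequencies; in this class one molecule passes through the saddle point. The energy that vibrations keep at absolute zero, the zero-point energy, differs between starting point and saddle point: that difference is added to the electronic barrier. This step's barrier is 83.8 kcal/mol in electronic energy and 78.8 kcal/mol with zero-point energy: a correction of -5.0 kcal/mol. Over 104 counted steps of the class: a median correction of -4.0 kcal/mol, -4.6 kcal/mol to -2.8 kcal/mol for four in five; this step's correction lies under that range. A margin of 1.2 kcal/mol around the electronic barrier less 4.0 kcal/mol took in at least four in five of these steps: keep it for a further step. Applied here the rule yields 79.8 kcal/mol, the calculation 78.8 kcal/mol; that leaves 1.0 kcal/mol, which is inside the margin; the margin is the greater distance from the median to an end of the range, so a step past the end nearer the median may still fall inside it.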